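What sits on or next to the reacting atoms, as drawn? The reaction is `c1ccc([N+:4](=[CH2:2])[O-:7])cc1.C[C:8]#[CH:6]>>C[C:8]1=[CH:6][CH2:2][N:4](c2ccccc2)[O:7]1`.

The step drawn here, read from left to right, is a 1,3-dipolar cycloaddition of a nitrone to an alkyne.

In the nitrone, N4 carries a phenyl group and a formal positive charge. It is double-bonded to C2, a methylene end with two hydrogens and no other substituent. It is single-bonded to O7, which carries a formal negative charge and no further group. C2, N4 and O7 make up the dipole of the nitrone.

And the alkyne? A triple bond joins C6 and C8. C6 is the terminal carbon and bears one hydrogen, while C8 bears a methyl group. The two ends of the triple bond differ by that methyl group.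

Which atom bonds to which? As drawn, the methylene end C2 bonds to C6, the carbon with the hydrogen, and O7 bonds to C8, the carbon with the methyl group. C2-C6 forms and O7-C8 forms: these are the two new bonds.

Which of the existing bonds change in the drawing? C2-N4 drops to a single bond, and C6-C8 drops to a double bond. N4-O7 is drawn as a single bond on both sides of the arrow.

What shape do the reacting atoms take at the saddle point? They form a ring of five atoms there.

What is new in the product? It has a ring of five atoms as drawn, with oxygen bonded to nitrogen and a carbon-carbon double bond in the ring. C8 now bears the methyl group and O7, C6 bears its hydrogen and C2, and N4 is neutral and keeps its phenyl group.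

Counted from the separated molecules; in this class two molecules meet at the saddle point; all at B3LYP-D3(BJ)/def2-SVP in the gas phase, the geometries and harmonic frequencies too.

Zero-point energy is what a molecule's vibrations keep at absolute zero; a barrier takes in its change from starting point to saddle point.

5.3 kcal/mol in electronic energy, 6.5 kcal/mol with zero-point energy: a correction of +1.2 kcal/mol.

Over 203 counted reactions of the class: a median of +1.1 kcal/mol, +0.8 kcal/mol to +1.4 kcal/mol for four in five.

A margin of 0.3 kcal/mol around the electronic barrier plus 1.1 kcal/mol took in at least four in five of these reactions: keep it for a further reaction.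

5.3 kcal/mol plus 1.1 kcal/mol makes 6.4 kcal/mol; computed: 6.5 kcal/mol; the gap, 0.1 kcal/mol, lies inside the margin.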